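How far along its path does the saddle point of this step lie, and does the step go with its class?

Let us begin at the reactant end of the path, before any bond has started to change, and take the two partners one at a time as they are drawn. The whole step is `CCC/[C:3](C)=[S+:6]/[O-:1].c1cncc([C:2]#[CH:8])c1>>CCC[C@@:3]1(C)[S:6][O:1][C:2](c2cccnc2)=[CH:8]1`. The step drawn here, read from left to right, is a 1,3-dipolar cycloaddition of a sulfine (a thiocarbonyl oxide) to an alkyne.

The sulfine stands on the left. Its central atom is S6, which carries a formal positive charge and has two neighbours: O1, which carries a formal negative charge and sits on a single bond, and C3, which sits on a double bond. C3 has no hydrogen. Besides S6, it bears a methyl group and a propyl group.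

The alkyne stands on the right, and its triple bond joins C2 and C8. C8 is the terminal carbon and bears a hydrogen. C2 bears a pyridine ring, attached at a ring carbon that is separated from the ring nitrogen by one further ring carbon.

Now follow the atoms across the arrow. Two bonds form between the partners. C3-C8 is a new bond, and it joins the carbon with the methyl and propyl groups to the carbon with the hydrogen. O1-C2 is the other new bond, and it joins the oxygen of the sulfine to the carbon with the pyridine ring. Within the partners, C3-S6 drops to a single bond, and C8-C2 drops from a triple to a double bond. S6-O1 is drawn as a single bond on both sides of the arrow. No bond breaks, and the product as drawn carries no formal charges.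

At the saddle point the reacting atoms form a ring of five atoms: C3, C8, C2, O1 and S6.

Read the product around its ring: C3, S6, O1, C2, C8 and back to C3. C3 now holds four different groups, the methyl, the propyl, S6 and C8, and the product is drawn as a single stereoisomer at that centre. C2 holds O1 and the pyridine ring and is double-bonded to C8, which keeps its hydrogen.

How far a bond has come means the share that it has made of its change in Wiberg bond order between the path's two ends; energies are electronic, at B3LYP-D3(BJ)/def2-SVP, in the gas phase, counted from the complex of the two partners. The step has a barrier of 22.3 kcal/mol and a reaction energy of -49.9 kcal/mol. The saddle point in numbers: C3-C8 2.07 Å (bond order 0.43) and O1-C2 2.42 Å (bond order 0.20). At the saddle point the two forming bonds have come 31% of their way on the mean; its class, 405 steps computed alike, has a median of 30%, with eight of ten from 28% to 31%: this step lies at the upper edge of that span, within a point of its end. Up to a reaction energy of -57.5 kcal/mol, their median, these steps make up the more downhill half, with saddle points at a median of 29%; the other half at 30%: within a point of each other: in this class the two halves do not part; this step is of the less downhill half. Beside two other classes computed alike, from the most downhill on, each with its median reaction energy and the median of how far the bonds have come at its saddle points: this step's own class, 405 steps: -57.5 kcal/mol, 30%; 45 steps of the kind a 1,3-dipolar cycloaddition of an azimine to an alkene: -26.9 kcal/mol, 39%; 58 steps of the kind a 1,5-electrocyclisation of a vinyldiazo compound to a 3H-pyrazole: -2.4 kcal/mol, 41%. A next step of this step's class has 2 points to allow for around the class's median: eight of ten or more of its steps keep within that. The def2-SVP basis is too small for the bonds of oxidised sulfur. With the geometries unchanged, a better level, ωB97M-V/def2-TZVP, gives this step a barrier of 30.0 kcal/mol and a reaction energy of -41.8 kcal/mol. At ωB97M-V/def2-TZVP the median reaction energy for this step's class would be about -50 kcal/mol in place of -57.5 kcal/mol. At ωB97M-V/def2-TZVP the median reaction energy for the 1,5-electrocyclisation of a vinyldiazo compound to a 3H-pyrazole would be about -9 kcal/mol in place of -2.4 kcal/mol.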